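`[BH3-:6][NH3+:5].CC(C)OC[C:1](C)=[O:7]>>[BH2:6][NH2:5].CC(C)OC[C@@H:1](C)[OH:7]`

`[BH3-:6][NH3+:5].C[C:1](CC1OCCO1)=[O:7]>>[BH2:6][NH2:5].C[C@@H:1](CC1OCCO1)[OH:7]`

Each of the two reactions drawn here, read from left to right, is a transfer of two hydrogens from an amine borane to a carbonyl group.

The isopropoxy member and the 1,3-dioxolan-2-yl member share one partner and one reacting core. The partner is the amine borane, drawn with a negative formal charge on B6 and a positive formal charge on N5; H5 stands on N5 and H6 on B6. The other molecule in each member is a ketone: its carbonyl carbon C1 is double-bonded to O7 and also carries a methyl group and a methylene carbon. In both members, H5-N5 and B6-H6 break, H5-O7 and H6-C1 form, and C1-O7 drops to a single bond. The changed group is attached to the methylene carbon, and that carbon is bonded to C1. The group thus stands next to a reacting atom and is bonded to none of the reacting atoms itself. In the isopropoxy member, the methylene carbon carries the ether oxygen of the isopropoxy group. In the 1,3-dioxolan-2-yl member, it carries the ring carbon that lies between two oxygens. That ring has five members: two oxygens and three carbons. One product of each reaction is the aminoborane, with B6 bonded to N5. The other is a secondary alcohol, in which C1 bears the former H6 and O7 bears the former H5, and the changed group stays in place.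

The geometries come from B3LYP-D3(BJ)/def2-SVP for both levels; every barrier below is an electronic energy in the gas phase; two barriers that lie 1.0 kcal/mol or less apart count as too close to call; either member's barrier starts from the separated molecules.

At M06-2X/def2-TZVP the barrier is 3.6 kcal/mol for the isopropoxy member and 4.8 kcal/mol for the 1,3-dioxolan-2-yl member: the two lie 1.2 kcal/mol apart, and the isopropoxy member has the lower barrier.

For the isopropoxy member the barrier at ωB97M-V/def2-TZVP is 5.6 kcal/mol, for the 1,3-dioxolan-2-yl member it is 7.0 kcal/mol; the isopropoxy member's is the lower by 1.4 kcal/mol.

The change from M06-2X/def2-TZVP to ωB97M-V/def2-TZVP moves the isopropoxy member's barrier by +2.0 kcal/mol and the 1,3-dioxolan-2-yl member's by +2.2 kcal/mol; with its sign, as the 1,3-dioxolan-2-yl member's barrier less the isopropoxy member's, the gap reads +1.2 kcal/mol and then +1.4 kcal/mol: a move of 0.2 kcal/mol.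

Over 85 counted pairs, made of 88 reactions of this class, 1.9 kcal/mol is the median size of a barrier's move and 0.2 kcal/mol that of a gap's; eight of ten gaps move by 0.3 kcal/mol or less; where the gap is called at M06-2X/def2-TZVP, in 49 pairs, the order holds at ωB97M-V/def2-TZVP in 48, turns in none and is too close to call in 1; this pair is one of those counted.

Where a further pair of the class comes in, the gap at M06-2X/def2-TZVP carries over to ωB97M-V/def2-TZVP as it is, within 0.3 kcal/mol in eight cases of ten; the barriers themselves move at least twice as far: 1.9 kcal/mol in the median against 0.2 kcal/mol; how true either level is lies outside these numbers.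

Worked on this pair: a move of 0.2 kcal/mol, within the 0.3 kcal/mol that eight of ten keep; the pair's order holds: the isopropoxy member has the lower barrier at M06-2X/def2-TZVP and at ωB97M-V/def2-TZVP.

How often such an estimate holds was counted on some computed cases of the class; for further cases it may hold less often.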